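`C/[CH:8]=[CH:7]/[CH:10]=[CH:4]\[C:3](c1ccccn1)=[C:2]=[O:1]`

Which bonds have to be made and broken along the carbon chain C2, C3, C4, C10, C7, C8 in `C/[CH:8]=[CH:7]/[CH:10]=[CH:4]\[C:3](c1ccccn1)=[C:2]=[O:1]>>C[C@@H:8]1[CH:7]=[CH:10][CH:4]=[C:3](c2ccccn2)[C:2]1=[O:1]`? The step drawn here, read from left to right, is a six-electron ring closure of a dienylketene to a cyclohexa-2,4-dienone.

One new bond forms, C2-C8, and it joins the two ends of that chain. No bond breaks. The rest of the change lies in where the double bonds stand. C3-C4 rises to a double bond, and C10-C7 rises to a double bond. C2-C3, C4-C10 and C7-C8 each drop to a single bond. C2-O1 is drawn as a double bond on both sides of the arrow, and the drawing shows no change there.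

What does the reactant look like, atom by atom? It is an open chain that ends in a ketene: O1 is double-bonded to C2, and C2 is double-bonded to C3. C3 is joined by a single bond to C4. Then comes the double bond C4-C10, a single bond from C10 to C7, and the double bond C7-C8. The two double bonds C4-C10 and C7-C8 make up the diene part of the dienylketene.

And the product? It is a ring ketone, with one six-membered ring of carbon atoms. Going round that ring from the carbonyl carbon C2, the drawing gives C3, double-bonded to C4, then C10, double-bonded to C7, then C8, which closes back onto C2.

What do the reacting atoms carry besides the chain itself? C8 bears a methyl group and one hydrogen, on both sides of the arrow. In the product C8 has four different neighbours, and it is drawn with one configuration. C3 bears a pyridine ring, joined through the ring carbon next to the ring nitrogen, so that nitrogen stands two bonds away from C3. C2 bears O1 and no hydrogen. C4, C10 and C7 each bear one hydrogen and no other group.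

Which groups stand near the new bond, then? On one of its atoms, C8, stands the methyl group. Its other atom, C2, carries the oxygen, and its neighbour C3 carries the pyridine ring.

How far a bond has come means the share that it has made of its change in Wiberg bond order between the path's two ends; energies are electronic, at B3LYP-D3(BJ)/def2-SVP, in the gas phase, counted from the minimum at the reactant end of the path. 4.3 kcal/mol is the barrier, -29.5 kcal/mol the reaction energy. The saddle point in numbers: C2-C8 2.25 Å (bond order 0.26).

25%: so far the forming bond has come at the saddle point; over 138 steps of the class, computed alike, the median is 27%, and the middle eight tenths run from 25% to 29%: this step lies at the lower edge of that span, within a point of its end. These steps split at their median reaction energy, -29.2 kcal/mol: the more downhill half has its saddle points at a median of 25%, the other half at 28%: in this class the bonds have come less far at the saddle points of the more downhill steps; this step is of the more downhill half. Beside two other classes computed alike, from the most downhill on, each with its median reaction energy and the median of how far the bonds have come at its saddle points: a 1,3-dipolar cycloaddition of an azide to an alkyne, 156 steps: -66.5 kcal/mol, 22%; this step's class, 138 steps: -29.2 kcal/mol, 27%; a loss of dihydrogen from a cyclohexa-1,4-diene to an arene, 92 steps: -2.5 kcal/mol, 48%. On a next step of this step's class allow for 2 points to either side of the class's median: eight of ten or more of its steps lie within that; less far the more downhill that next step is.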